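Question: how high is the barrier of this step, and how far does that number differ between three levels of theory?

Start with the groups on the reacting atoms. In `CO[c:6]1o[cH:7][cH:1][cH:5]1`, a five-membered ring with one oxygen, C6 carries the methoxy group and is bonded to the ring oxygen and to C5. C7 stands on the other side of that ring oxygen, carries a hydrogen and is bonded to C1. In `C1COC([CH:4]=[O:8])O1`, C4 is an aldehyde carbon, double-bonded to O8. Its neighbour is the carbon between the two oxygens of a second five-membered ring.

The step as drawn is `CO[c:6]1o[cH:7][cH:1][cH:5]1.C1COC([CH:4]=[O:8])O1>>CO[C@:6]12O[C@H:7]([CH:1]=[CH:5]1)[O:8][C@@H:4]2C1OCCO1`.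

The step drawn here, read from left to right, is a hetero-Diels-Alder reaction of a diene with a heterodienophile.

Two bonds form: C6-C4 and C7-O8. C4-O8 drops to a single bond. C6-C5 drops to a single bond, C1-C7 drops to a single bond, and C5-C1 rises to a double bond. In the drawn product, C6 holds the methoxy group, the ring oxygen, C5 and C4, while C7 holds the ring oxygen, O8, C1 and its hydrogen. At the saddle point the reacting atoms form a ring of six atoms, and the shape is endo.

The saddle point and the minima on both sides were optimised at B3LYP-D3(BJ)/def2-SVP, and each other level is a single point on those structures. How high is the barrier at the level of the optimisation? What do the two other levels give?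

What follows is electronic energy at B3LYP-D3(BJ)/def2-SVP in the gas phase, with each barrier counted from the separated molecules, wherever nothing else is named. The optimisation level gives this step a barrier of 15.7 kcal/mol at B3LYP-D3(BJ)/def2-SVP in the gas phase, in electronic energy, above the separated molecules. The next single point gives a barrier of 15.9 kcal/mol at M06-2X/6-31G(d)//B3LYP-D3(BJ)/def2-SVP in the gas phase, in electronic energy, above the separated molecules. The remaining one gives a barrier of 22.5 kcal/mol at ωB97X-D/def2-TZVP//B3LYP-D3(BJ)/def2-SVP in the gas phase, in electronic energy, above the separated molecules.

Now the reaction energies, in the same order of levels. For the passage from the two reactants to the product, the calculation has a -2.5 kcal/mol reaction energy at B3LYP-D3(BJ)/def2-SVP in the gas phase, in electronic energy, between the separate, relaxed molecules of the two sides. Next comes a -9.6 kcal/mol reaction energy at M06-2X/6-31G(d)//B3LYP-D3(BJ)/def2-SVP in the gas phase, in electronic energy, between the separate, relaxed molecules of the two sides. Third comes a -0.7 kcal/mol reaction energy at ωB97X-D/def2-TZVP//B3LYP-D3(BJ)/def2-SVP in the gas phase, in electronic energy, between the separate, relaxed molecules of the two sides.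

How far does each single-point barrier lie from the barrier at the level of the optimisation? For the second level of the three, from B3LYP-D3(BJ)/def2-SVP to M06-2X/6-31G(d)//B3LYP-D3(BJ)/def2-SVP the barrier, counted from the separated molecules, moves by 0.2 kcal/mol: the two values count as about the same; both barriers are in electronic energy in the gas phase. For the third, from B3LYP-D3(BJ)/def2-SVP to ωB97X-D/def2-TZVP//B3LYP-D3(BJ)/def2-SVP the barrier, counted from the separated molecules, rises by 6.8 kcal/mol; both barriers are in electronic energy in the gas phase.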